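`C[S@@:4]([CH2:1][C:9](C1CCC1)=[CH2:2])=[O:8]`

Bond to make, C2-O8; bond to break, C1-S4; the whole step as drawn is `C[S@@:4]([CH2:1][C:9](C1CCC1)=[CH2:2])=[O:8]>>C[S:4][O:8][CH2:2][C:9](C1CCC1)=[CH2:1]`. As drawn, from left to right, this step is a [2,3]-sigmatropic rearrangement of an allylic sulfoxide or selenoxide (the Mislow-Evans type). Reactant first. S4 is the sulfoxide sulfur, drawn with a defined configuration, and it carries a methyl group, O8 through a double bond, and the methylene carbon C1. C1 is joined to C9. C9 bears a cyclobutyl ring of four carbons and a double bond to C2, a terminal methylene carbon with two hydrogens. The product is a sulfenate ester, with O8 between S4 and C2. In the step, C2-O8 forms and C1-S4 breaks. S4-O8 drops to a single bond, C2-C9 drops to a single bond, and C9-C1 rises to a double bond. C1 is the terminal methylene carbon of the product. At the saddle point the reacting atoms C1, C9, C2, O8 and S4 form a ring of five atoms. The structures are the gas-phase ones throughout, and a solvent model is laid on them in single-point calculations; as its zero a barrier has the reactant at its lowest located minimum; all barriers rest on electronic energies from B3LYP-D3(BJ)/def2-SVP. From the gas phase to a conductor-like polarizable continuum model of toluene this step's barrier goes from 16.5 kcal/mol to 17.7 kcal/mol, and the shift is +1.2 kcal/mol. In the class as counted, 157 steps, the barrier shifts by a median of +1.5 kcal/mol, in eight of ten steps by +1.0 kcal/mol to +1.8 kcal/mol; this step belongs to those counted and lies within that span. When a further step of the class is taken up, the barrier in the conductor-like model of toluene is estimated as the one in the gas phase plus 1.5 kcal/mol, the margin being 0.5 kcal/mol (so far does the span reach from its median); the margin tells how well the one medium's barrier can stand in for the other's, nothing on the continuum model's accuracy. Carried out on this step, the rule gives 16.5 kcal/mol plus 1.5 kcal/mol, that is 18.0 kcal/mol; computed in the conductor-like model of toluene, the barrier is 17.7 kcal/mol; the two lie 0.3 kcal/mol apart, inside the margin; with nothing added the gap would be 1.2 kcal/mol. On the same geometries the more reliable ωB97M-V/def2-TZVP gives this step a gas-phase barrier of 29.6 kcal/mol.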